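`COc1cccc(/[CH:4]=[CH:6]/[CH2:9][B:2](F)F)c1`

Two fluorines sit on boron B2, the methylene carbon C9 holds that boron, and an aryl ring with a methoxy group meta to the side chain sits on C4, as drawn in `COc1cccc(/[CH:4]=[CH:6]/[CH2:9][B:2](F)F)c1>>COc1cccc([C@H:4]([CH:6]=[CH2:9])[B:2](F)F)c1`.

The step drawn here, read from left to right, is a 1,3-borotropic shift of an allylboron compound.

The molecule on the left has a chain of three carbons, C4, C6 and C9. C4 and C6 are joined by a double bond, each of them with one hydrogen, and the ring and C9 stand trans across that bond as drawn. C9 carries two hydrogens and is joined to C6 by a single bond. The molecule on the right is an isomer with its atoms connected differently. B2-C4 is the new bond, and B2-C9 is lost. C9-C6 rises to a double bond and C6-C4 drops to a single bond. C4 now bears four different groups: the ring, one hydrogen, the difluoroboryl group and a vinyl group made up of C6 and C9, and the drawing gives this carbon one defined configuration. C9 is now the terminal methylene end of that vinyl group, bonded to no boron.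

Reaction energies are differences between the reactant and the product, each at its lowest located minimum; the comparison is of electronic energies in the gas phase; only the level of the energy changes: the geometries are those of B3LYP-D3(BJ)/def2-SVP. This step's reaction energy reads 7.8 kcal/mol at B3LYP/def2-SVP and 6.1 kcal/mol at B3LYP-D3(BJ)/def2-SVP; that is a shift of -1.7 kcal/mol. Within the class, over 211 counted steps, the median shift is -1.9 kcal/mol, with eight of ten between -2.9 kcal/mol and -0.8 kcal/mol; among those counted, this step lies inside that span. Given a further step of the class, the class's rule gives its reaction energy at B3LYP-D3(BJ)/def2-SVP as the one at B3LYP/def2-SVP less 1.9 kcal/mol; the margin is 1.1 kcal/mol (how far the span above reaches from its median); the margin is on the shift between the two levels alone, not on how accurate either level is. For this step the rule yields 7.8 kcal/mol less 1.9 kcal/mol, that is 5.9 kcal/mol; the calculation at B3LYP-D3(BJ)/def2-SVP has 6.1 kcal/mol; 0.2 kcal/mol apart, inside the margin.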